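Note to self, on what "the barrier" means for one saddle point. The reaction as drawn is `Cl[C:6]1=[CH:5][CH2:10][CH2:3][CH:13]=[CH:7]1.N#C/[CH:1]=[CH:9]\C#N>>Cl[c:6]1[cH:5][cH:10][cH:3][cH:13][cH:7]1.N#C[CH2:1][CH2:9]C#N`. The ring of `Cl[C:6]1=[CH:5][CH2:10][CH2:3][CH:13]=[CH:7]1` has six members and carries one chlorine. That chlorine stands on C6, and C6 is bonded to C5, which is the neighbour of C10. C10 and C3 are bonded to each other, and each bears one of the hydrogens that move: H10 on C10, H3 on C3. The partner `N#C/[CH:1]=[CH:9]\C#N` has a cyano group on each of C1 and C9.

As drawn, from left to right, this step is a transfer of two hydrogens from a dihydroarene to an alkene, drawn as one step. H10-C1 and H3-C9 form, while H10-C10 and C3-H3 break. C1-C9 drops to a single bond, and C10-C3 gains double-bond character. The products are `Clc1ccccc1` and `N#CCCC#N`.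

How high is the barrier of this step? From which point is it counted? How far does the number move between levels and media?

To start with a convention: energies are given in electronic energy at ωB97M-V/def2-TZVP//B3LYP-D3(BJ)/def2-SVP in the gas phase, unless something else is named, and a barrier is counted from the separated molecules. For this saddle point the calculation has a 31.6 kcal/mol barrier in electronic energy above the separated molecules at ωB97M-V/def2-TZVP//B3LYP-D3(BJ)/def2-SVP in the gas phase.

The two partners also form a complex, and that minimum is a starting point of its own. From there the climb comes out as a 38.3 kcal/mol barrier in electronic energy above the complex of the two partners at ωB97M-V/def2-TZVP//B3LYP-D3(BJ)/def2-SVP in the gas phase.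

Now back to the level of the geometry, which has a 20.8 kcal/mol barrier in electronic energy above the separated molecules at B3LYP-D3(BJ)/def2-SVP in the gas phase. Here, counted from the complex of the two partners the barrier in electronic energy at B3LYP-D3(BJ)/def2-SVP in the gas phase is 9.3 kcal/mol higher than counted from the separated molecules. The depth of the complex is no sharp number here: in a double-zeta basis close partners borrow each other's basis functions, and that lowers both the complex and the transition state by a few kcal/mol against the separated molecules.

Next come the same geometries at other levels. The barrier in electronic energy above the separated molecules in the gas phase, always with the saddle point and the minima on both sides as optimised at B3LYP-D3(BJ)/def2-SVP, comes to 20.8 kcal/mol at B3LYP-D3(BJ)/def2-SVP, 24.2 kcal/mol at B3LYP-D3(BJ)/def2-TZVP, 30.2 kcal/mol at M06-2X/def2-TZVP, 19.8 kcal/mol at PBE0-D3(BJ)/def2-TZVP and 31.6 kcal/mol at ωB97M-V/def2-TZVP.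

The first comparison keeps the functional and changes the basis set. Set against B3LYP-D3(BJ)/def2-SVP, B3LYP-D3(BJ)/def2-TZVP//B3LYP-D3(BJ)/def2-SVP raises the barrier, counted from the separated molecules, by 3.4 kcal/mol, both in electronic energy in the gas phase.

Two other functionals come next. Set against B3LYP-D3(BJ)/def2-SVP, M06-2X/def2-TZVP//B3LYP-D3(BJ)/def2-SVP raises the barrier, counted from the separated molecules, by 9.4 kcal/mol, both in electronic energy in the gas phase. Set against B3LYP-D3(BJ)/def2-SVP, PBE0-D3(BJ)/def2-TZVP//B3LYP-D3(BJ)/def2-SVP moves the barrier, counted from the separated molecules, by 1.0 kcal/mol, which counts as about the same, both in electronic energy in the gas phase.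

Last comes the medium. Going from the gas phase to a conductor-like polarizable continuum model of acetonitrile at B3LYP-D3(BJ)/def2-SVP, in electronic energy, lowers the barrier, counted from the separated molecules, by 1.9 kcal/mol. With a second model of that solvent, going from the gas phase to the SMD (solvation model based on density) continuum model of acetonitrile at B3LYP-D3(BJ)/def2-SVP, in electronic energy, lowers the barrier, counted from the separated molecules, by 1.7 kcal/mol. For the other solvent, going from the gas phase to the SMD (solvation model based on density) continuum model of toluene at B3LYP-D3(BJ)/def2-SVP, in electronic energy, moves the barrier, counted from the separated molecules, by 0.0 kcal/mol, which counts as about the same.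

And where does the step lead? The path ends at a -39.2 kcal/mol reaction energy in electronic energy between the minima at the two ends of the path at ωB97M-V/def2-TZVP//B3LYP-D3(BJ)/def2-SVP in the gas phase. The geometry's level has a -37.6 kcal/mol reaction energy in electronic energy between the minima at the two ends of the path at B3LYP-D3(BJ)/def2-SVP in the gas phase.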